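The question: what barrier, what lengths of the forming bonds and what kind of transition state belong to the step `O=c1o[cH:5][cH:3][cH:9][cH:2]1.CCS[CH:6]=[CH2:8]>>CCS[C@H:6]1[C@H:5]2OC(=O)[C@H:2]([CH:9]=[CH:3]2)[CH2:8]1`? The forecaster could see the structures, the bonds that change, the level and the medium, and it could see no number of the calculation. As drawn, from left to right, this step is a Diels-Alder reaction of a 2-pyrone with an alkene. Partner A is `O=c1[cH:2][cH:9][cH:3][cH:5]o1`, which bears C2, C3, C5 and C9, and partner B is `[CH2:8]=[CH:6]SCC`, which bears C6 and C8.

The drawing gives the following. The ring of partner A holds one oxygen atom, and a carbonyl group stands beside that oxygen. Its other four ring carbons run C5, C3, C9, C2, so C5 is bonded to the ring oxygen and C2 to the carbonyl carbon. In partner B, C6 bears a sulfur atom with an ethyl group, and C8 is the methylene end of the double bond. The drawn reaction joins C2 to C8 and C5 to C6, so two bonds form and none breaks. C9-C3 gains double-bond character, and C2-C9, C3-C5 and C8-C6 each drop to a single bond. In the product the ester group bridges C2 and C5.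

From this drawing the forecaster reasoned toward three things. It pictured partner A as the four-carbon part and partner B as the two-carbon part. The forecaster thought that partner A would have to give up its cyclic conjugation. It reasoned that the alkene would be only modestly activated. The forecaster inferred a figure for the barrier from these two points. The forecaster reasoned that sulfur would donate into the double bond. It expected C8 to be the nucleophilic end and C6 to carry positive character through sulfur. The forecaster thought that the lactone would make C2 and C5 the electrophilic side. It expected C8 to attack C2 and C6 to close onto C5. The forecaster expected C2-C8 to be well advanced at the transition state. It expected C5-C6 to lag and stay considerably longer, since C6 would be the carbon stabilised by sulfur. The forecaster judged the transition state central.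

Geometry comes ahead of energy in this answer. The optimised saddle point has a single imaginary frequency of 528i cm-1. The structure shows a C2-C8 distance of 2.15 Å at the transition state. The forecast of 2.15 Å for C2-C8 turned out exactly right, which counts as a hit. The other forming bond stands at a C5-C6 distance of 2.20 Å. The forecast of 2.55 Å for C5-C6 turned out 0.35 Å too long. C5-C6 at the transition state, 2.20 Å, is longer than C2-C8, 2.15 Å. The path ends with a C2-C8 distance of 1.56 Å at the product end of the path and a C5-C6 distance of 1.55 Å.

For the next question, bond orders are Wiberg bond orders in the IAO basis and charges are IAO charges, at B3LYP-D3(BJ)/def2-SVP. The bond order of C2-C8 at the transition state, 0.43, and that of C5-C6, 0.39, are about the same. C2-C8 stands at 45% of its change in bond order at the transition state, and C5-C6 stands at 40% of its change in bond order. On average the two forming bonds stand at 42% of their change in bond order. The blind forecast that the transition state would be central holds: the saddle point is central. At the transition state, C2-C8 and C5-C6 are about equally far along, and along the path C2-C8 and C5-C6 change together. Along the path the bonds change in one stage. Seen from the vibration, C2-C8 makes up 43% of the stretching of the two forming bonds in the imaginary mode, and C5-C6 makes up 57% of the stretching of the two forming bonds in the imaginary mode.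

The bonds beside the forming ones belong to the same motion. Inside partner A the saddle point has a C9-C3 bond order of 1.50 at the transition state, a C2-C9 bond order of 1.32 and a C3-C5 bond order of 1.35. The alkene of partner B has a C8-C6 bond order of 1.42.

The frontier orbitals of the two molecules are the next item. The gap from the HOMO of partner B to the LUMO of partner A at B3LYP-D3(BJ)/def2-SVP, 3.9 eV, is smaller than the gap from the HOMO of partner A to the LUMO of partner B at B3LYP-D3(BJ)/def2-SVP, 6.9 eV.

Now the energies: here the level is ωB97M-V/def2-TZVP//B3LYP-D3(BJ)/def2-SVP in the gas phase, energies are told in electronic energy and a barrier is measured from the separated molecules, save where something else is named. The step as a whole has a reaction energy that comes to -27.6 kcal/mol between the separate, relaxed molecules of the two sides, in electronic energy at ωB97M-V/def2-TZVP//B3LYP-D3(BJ)/def2-SVP in the gas phase. The cost of reaching the saddle point can be split by partner. The electronic distortion energy of partner A at B3LYP-D3(BJ)/def2-SVP in the gas phase, 24.3 kcal/mol, is larger than that of partner B, 13.6 kcal/mol. The 24.3 kcal/mol of electronic energy to distort partner A, the 13.6 kcal/mol of electronic energy to distort partner B and the electronic interaction energy of -19.8 kcal/mol between them add up to the barrier of 18.1 kcal/mol in electronic energy above the separated molecules at B3LYP-D3(BJ)/def2-SVP in the gas phase.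

The continuum media come next. At B3LYP-D3(BJ)/def2-SVP, in electronic energy, the SMD (solvation model based on density) continuum model of toluene in place of the gas phase moves the barrier, counted from the separated molecules, by 0.6 kcal/mol: the two values count as about the same. At B3LYP-D3(BJ)/def2-SVP, in electronic energy, the SMD (solvation model based on density) continuum model of acetonitrile in place of the gas phase moves the barrier, counted from the separated molecules, by 0.8 kcal/mol: the two values count as about the same.

The barrier in the gas phase across the levels remains. On the geometries optimised at B3LYP-D3(BJ)/def2-SVP, the saddle point's and those of the minima on both sides, the barrier in electronic energy above the separated molecules in the gas phase comes to 18.1 kcal/mol at B3LYP-D3(BJ)/def2-SVP, 17.9 kcal/mol at B3LYP-D3(BJ)/6-31G(d), 22.6 kcal/mol at B3LYP-D3(BJ)/def2-TZVP, 18.7 kcal/mol at PBE0-D3(BJ)/def2-TZVP and 22.9 kcal/mol at ωB97M-V/def2-TZVP. The blind forecast of 24.0 kcal/mol for the barrier in electronic energy above the separated molecules at ωB97M-V/def2-TZVP//B3LYP-D3(BJ)/def2-SVP in the gas phase turned out 1.1 kcal/mol too high, which counts as a hit.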